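What could the forecaster see? The structures, the bonds that change, the level and the medium. What could it not see? Any number of the calculation. I start from the same place, with the drawing: `FC(F)(F)C(F)(F)[C:2](COC/[CH:6]=[CH:9]/[CH:4]=[CH2:7])=[CH2:5]>>FC(F)(F)C(F)(F)[C@:2]12COC[C@H:6]1[CH:9]=[CH:4][CH2:7][CH2:5]2`.

The step drawn here, read from left to right, is an intramolecular Diels-Alder reaction.

I read the reactant. C6, C9, C4 and C7 make one conjugated chain. C9-C6 and C7-C4 are its double bonds, and C4-C9 is the single bond between them. The other alkene is C5-C2. C2 carries the perfluoroethyl group. C2 also carries the tether, a methylene, an oxygen and a methylene, and that tether runs to C6. Two bonds form, C7-C5 and C6-C2. C9-C6, C7-C4 and C5-C2 each drop to a single bond. C4-C9 rises to a double bond. The product holds a six-membered carbon ring fused to a five-membered ring with the oxygen in it.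

Now the forecaster's reasoning. The forecaster reasoned that the perfluoroethyl group would pull electron density from the alkene. It expected that pull to make C5 the more electrophilic carbon. It argued that C2 would be the harder carbon to reach, since C2 would become a quaternary centre. Both effects should leave C7-C5 the shorter bond at the saddle point and C6-C2 the longer one. The forecaster reasoned that the short tether would limit how far C6-C2 could stretch.

On the energy, the forecaster judged the diene unactivated and the dienophile only weakly activated. It reasoned that the flexible ether tether would cost entropy on closing. It concluded that these points would push the barrier up. The forecaster pictured two partly formed bonds with neither near its final length. It concluded that the transition state would sit centrally along the path.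

Now the calculation. I settle the energies before the geometry. Energies are given in free energy (harmonic, 1 atm) at ωB97M-V/def2-TZVP//B3LYP-D3(BJ)/def2-SVP in the gas phase, unless something else is named, and a barrier is counted from the reactant at its lowest located minimum. The whole step comes to a -31.2 kcal/mol reaction energy in free energy (harmonic, 1 atm) between the separate, relaxed molecules of the two sides at ωB97M-V/def2-TZVP//B3LYP-D3(BJ)/def2-SVP in the gas phase. The reactant has to clear a 30.7 kcal/mol barrier in free energy (harmonic, 1 atm) above the reactant at its lowest located minimum at ωB97M-V/def2-TZVP//B3LYP-D3(BJ)/def2-SVP in the gas phase. The blind forecast of 27.0 kcal/mol for the barrier in free energy (harmonic, 1 atm) above the reactant at its lowest located minimum at ωB97M-V/def2-TZVP//B3LYP-D3(BJ)/def2-SVP in the gas phase came out 3.7 kcal/mol too low.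

Next, the path. Does an intermediate appear between the two ends? The path runs in one stage. The ring fusion at the saddle point is cis.

I take the new bonds one at a time. The optimised structure has C7-C5 measuring 2.19 Å at the transition state, and the path ends with C7-C5 measuring 1.53 Å at the product end of the path. The blind forecast of 2.15 Å for C7-C5 at the transition state came out 0.04 Å too short, which counts as a hit. The other new bond comes next. The saddle point has C6-C2 measuring 2.35 Å, and the path ends with C6-C2 measuring 1.56 Å at the product end of the path. The blind forecast of 2.30 Å for C6-C2 at the transition state came out 0.05 Å too short, which counts as a hit. I set the two side by side: C6-C2 at the transition state, 2.35 Å, is longer than C7-C5, 2.19 Å.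

Lengths are done. I want the bond orders now, and I fix their meaning. Bond orders are Wiberg bond orders in the IAO basis and charges are IAO charges, at B3LYP-D3(BJ)/def2-SVP. The saddle point carries a bond order of 0.39 for C7-C5 at the transition state and a bond order of 0.28 for C6-C2. The conjugated chain stands at a bond order of 1.37 for C4-C9, a bond order of 1.49 for C7-C4 and a bond order of 1.52 for C9-C6. The alkene bond stands at a bond order of 1.49 for C5-C2.

How far along the path is the saddle point? C7-C5 stands at 39% of its change in bond order, and C6-C2 stands at 28% of its change in bond order. The two forming bonds have made 34% of their change in bond order on average. The calculation adds a synchronicity of 0.85 at the transition state. The blind forecast that the transition state would be central does not hold: the transition state is early.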